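In `[CH2:8]=[S+:1][O-:7].C/[CH:3]=[CH:4]\c1ccncc1>>C[C@H:3]1[CH2:8][S:1][O:7][C@H:4]1c1ccncc1`, the bonds that have to be made are C8-C3 and O7-C4. As drawn, from left to right, this step is a 1,3-dipolar cycloaddition of a sulfine (a thiocarbonyl oxide) to an alkene.

What has to give way for them? No atom leaves either molecule. C8-S1 drops to a single bond, and C3-C4 drops to a single bond.

Which two molecules meet? The sulfine `[CH2:8]=[S+:1][O-:7]` is a chain of three heavy atoms. Its methylene end is C8, double-bonded to S1, and S1 carries the positive formal charge, while O7 at the other end carries the negative one. The alkene `C/[CH:3]=[CH:4]\c1ccncc1` has its double bond between C3 and C4, with its two substituents drawn cis.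

What sits at the reacting atoms? C8 bears two hydrogens, and S1 and O7 bear none. C3 bears one hydrogen and a methyl group. C4 bears one hydrogen and a pyridine ring, joined through the ring carbon opposite the ring nitrogen.

What stands on the product side? There is one molecule, `C[C@H:3]1[CH2:8][S:1][O:7][C@H:4]1c1ccncc1`, a saturated five-membered ring in which sulfur and oxygen are neighbours. It is neutral and carries no formal charges. C3 and C4 are both stereocentres in the drawing, each with its configuration specified.

For both reaction energies the reactant side's energy is taken off the product side's: a difference between the separate, relaxed molecules of the two sides; in this class two molecules become one; the geometries, the harmonic frequencies and the energies all come from one level, B3LYP-D3(BJ)/def2-SVP in the gas phase; 298.15 K, every species an ideal gas at 1 atm. The electronic reaction energy of this step, -44.6 kcal/mol, becomes -26.8 kcal/mol in free energy: the correction amounts to +17.8 kcal/mol. The entropy term alone comes to +14.1 kcal/mol: the product is one molecule where two moved and turned freely, and that motion is now vibration; beside the entropy term stands +3.7 kcal/mol of zero-point energy and thermal enthalpy. Over all 22,021 computed steps in which two molecules become one, whatever their class, none larger than 28 non-hydrogen atoms, the corrections have their median at +18.1 kcal/mol; +16.1 kcal/mol to +19.7 kcal/mol holds four in five; without a class to go by, the estimate is the electronic reaction energy plus 18.1 kcal/mol, give or take 2.0 kcal/mol. That margin comes from the classes counted, most of them cycloadditions, and does not hold for every class: many steps that join two molecules add only about 15 kcal/mol. The 512 steps counted for this class have their median correction at +18.6 kcal/mol, and four in five of the corrections lie between +17.7 kcal/mol and +19.7 kcal/mol; this step lies inside that range. The class's rule gives a further step's reaction energy in free energy as its electronic reaction energy plus 18.6 kcal/mol, give or take 1.1 kcal/mol (how far that range reaches from its median); what the margin covers is the correction's spread, not the error of a reaction energy. This step by the coarser rule: -26.5 kcal/mol, against -26.8 kcal/mol from the calculation, a gap of 0.3 kcal/mol, inside that rule's margin of 2.0 kcal/mol. The class's rule, worked likewise: -44.6 kcal/mol plus 18.6 kcal/mol gives -26.0 kcal/mol, 0.8 kcal/mol from the computed -26.8 kcal/mol, inside the class's margin of 1.1 kcal/mol; the nearer estimate is the coarser one. Oxidised sulfur needs a larger basis than def2-SVP. This step's electronic reaction energy is better taken from ωB97M-V/def2-TZVP, which on the same geometries gives -36.5 kcal/mol.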